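How high is the climb when this ring loses dinitrogen, and what does the top of that climb look like?

On seeing the structures, the forecaster thought that this ring should split into dinitrogen and an open fragment. Let us look at what it had in front of it. The reactant is `CC(C)[n:8]1[n:9][n:5][c:7](-c2ccccc2)[n:6]1`, a five-membered ring of one carbon and four nitrogen atoms. Going round the ring you meet N8, N9, N5, C7 and N6. The phenyl group is attached to C7 and the isopropyl group to N8. The bonds that must break are C7-N5 and N8-N9, and the atoms N9 and N5 leave as `N#N`. What remains is `CC(C)[N-:8][N+:6]#[C:7]c1ccccc1`, with N8 joined to N6 and N6 joined to C7.

The step drawn here, read from left to right, is a loss of dinitrogen from a 2,5-disubstituted tetrazole to a nitrile imine.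

Start with the geometry. The forecaster pictured C7-N5 and N8-N9 stretching in one concerted event. It reasoned that the carbon end of the fragment would be the more strongly bonding end. It concluded that C7-N5 should stay the shorter of the two at the transition state. The forecaster reasoned that a costly reaction would push the transition state toward the products. It judged that bonds still in bonding range and a partly formed dinitrogen unit would keep that point central.

Next comes the height of the climb. The forecaster reasoned that no new bond would be made here. It argued that the whole driving force would have to come from the departing dinitrogen, and that opening the ring and creating the dipole would be the price. The forecaster thought that the phenyl and isopropyl groups should help somewhat, but that neither should ease the step dramatically. The forecaster concluded that the disruption of the ring would be the limiting factor.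

With those thoughts on the board, let us turn to the calculation. The level is ωB97M-V/def2-TZVP//B3LYP-D3(BJ)/def2-SVP in the gas phase and the energies are given in electronic energy, unless something else is named; a barrier is counted from the reactant at its lowest located minimum.

Energy comes first. The two sides of the step are separated by a 28.5 kcal/mol reaction energy in electronic energy between the separate, relaxed molecules of the two sides at ωB97M-V/def2-TZVP//B3LYP-D3(BJ)/def2-SVP in the gas phase.

The path has a single stage.

Its summit comes with a barrier of 52.2 kcal/mol in electronic energy above the reactant at its lowest located minimum at ωB97M-V/def2-TZVP//B3LYP-D3(BJ)/def2-SVP in the gas phase.

The blind forecast of 42.0 kcal/mol for the barrier in electronic energy above the reactant at its lowest located minimum at ωB97M-V/def2-TZVP//B3LYP-D3(BJ)/def2-SVP in the gas phase came out 10.2 kcal/mol too low.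

Now look at the ring bonds one at a time. The optimised reactant has a C7-N5 distance of 1.36 Å at the reactant end of the path, and the saddle point has a C7-N5 distance of 1.83 Å at the transition state.

The forecast of 2.05 Å for C7-N5 came out 0.22 Å too long.

The other ring bond that breaks starts from an N8-N9 distance of 1.32 Å at the reactant end of the path, and the saddle point has an N8-N9 distance of 2.15 Å at the transition state.

The forecast of 2.15 Å for N8-N9 came out exactly right, which counts as a hit.

Lengths are one way to follow a bond, and bond orders are another. For these and for the atoms, charges are IAO charges and bond orders are Wiberg bond orders in the IAO basis, at B3LYP-D3(BJ)/def2-SVP. The two breaking bonds come with a C7-N5 bond order of 0.50 at the transition state and an N8-N9 bond order of 0.34. Within the two departing fragments, the same structure has a C7-N6 bond order of 1.85 and an N9-N5 bond order of 2.51.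

The charges are best read atom by atom, from one end of the path to the other. The calculation has N8 with a charge of 0.15 e at the reactant end of the path, and then N8 with a charge of -0.18 e at the transition state. A nitrogen in the departing dinitrogen unit is the next atom to read, with N5 with a charge of -0.22 e at the reactant end of the path, and then N5 with a charge of -0.07 e at the transition state.

Now put the bond orders on a common scale. C7-N5 has covered 63% of the way to its product bond order, and N8-N9 has covered 75% of the way to its product bond order. On average the two breaking bonds stand at 69% of their change in bond order.

That brings us to the second half of your question, the place of the summit along the path: the blind forecast that the transition state would be central does not hold: the transition state is late.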